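Start from the groups in the drawing, `N#CC[NH:5][CH:3]=O>>[H][H].N#CC[N:5]=[C:3]=O`: C3 is a formyl carbon with one hydrogen, H3, and a doubly bonded oxygen, and N5 next to it holds one hydrogen, H5, and a methylene group that carries the cyano group. In this step a hydrogen-hydrogen bond forms, a carbon-hydrogen bond breaks, a hydrogen-nitrogen bond breaks and a carbon-nitrogen single bond becomes a double bond; the steps of its class, steps that start from one molecule, taken from two public data sets and computed anew, all share this pattern of bonds between the same elements. The class takes in which changing bonds share an atom and leaves out all else in a structure; in size the members go up to 8 non-hydrogen atoms. To a synthetic chemist the starting material is a formamide: a formyl group on the nitrogen of aminoacetonitrile. The left side holds this one molecule, the right side two. The two hydrogens of the step sit on neighbouring atoms, H3 on C3 and H5 on N5, with the C3-N5 bond between them. C3-H3 breaks, N5-H5 breaks, H3-H5 forms and C3-N5 rises to a double bond, all in the same step. The right side holds molecular hydrogen, `[H][H]`, and cyanomethyl isocyanate, `N#CC[N:5]=[C:3]=O`. In the isocyanate C3 bears two double bonds, one to N5 and one to oxygen, and N5 bears C3 and the methylene group. At the saddle point the reacting atoms C3, N5, H5 and H3 form a ring of four atoms. The two barriers are taken from the minimum at the reactant end of the path; one level serves throughout, B3LYP-D3(BJ)/def2-SVP in the gas phase, for geometries and harmonic frequencies too; in this class one molecule passes through the saddle point. The zero-point energy is the vibrational energy left at absolute zero; the saddle point's share less the starting point's is added to the electronic barrier. With zero-point energy the barrier of this step reads 76.2 kcal/mol, in electronic energy 82.9 kcal/mol: they differ by the correction, -6.7 kcal/mol. Among 50 steps of this class the correction runs from -8.1 kcal/mol to -6.3 kcal/mol in four cases of five, with -6.8 kcal/mol as its median; the step told here lies inside that range. The rule to carry over: electronic barrier less 6.8 kcal/mol gives the barrier with zero-point energy, within 1.3 kcal/mol for at least four in five counted steps. What the median correction gives here, 76.1 kcal/mol, misses the computed 76.2 kcal/mol by 0.1 kcal/mol: inside the margin.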